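The five-membered rings of `CC(C)C[C:7]1=[CH:5][C@@H:9](C)[C:3](=[O:2])[CH2:6]1` and `C[C@H:9]1[CH:5]=[C:7](C=O)[CH2:6][C:3]1=[O:2]` hold the carbonyl carbon C3 between the methylene carbon C6 and the methyl-bearing carbon C9, and a double bond joins C5 and C7. C7 carries an isobutyl group in one member and a formyl group in the other, and nothing else differs except the configuration drawn at C9, which does not affect the energies. In both reactions C9-C3 and C6-C3 break and carbon monoxide leaves. C7-C6 and C9-C5 rise to double bonds, C3-O2 rises to a triple bond, and C5-C7 drops to a single bond. The varied group therefore sits on an atom that keeps all its neighbours, next to C6, which is one end of a breaking bond.

From the structures, the forecaster reasoned that a pi system would spread over C6, C7, C5 and C9 during the ring opening. A group on C7 able to conjugate with that system should share in its delocalization and should stabilise the transition state. The formyl group would do this by extending conjugation over the forming diene. The isobutyl group was expected to gain nothing special from the diene, and its barrier would stay close to that of an unsubstituted ring. The formyl member should then have the lower barrier, and the forecaster judged that gap to be a conjugative stabilization.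

What follows is electronic energy at ωB97M-V/def2-TZVP on geometries from B3LYP-D3(BJ)/def2-SVP in the gas phase wherever nothing else is named, with each barrier counted from the reactant at its lowest located minimum. On the order of the two barriers, the blind forecast that the formyl member would have the lower barrier holds: the barrier in electronic energy above the reactant at its lowest located minimum at ωB97M-V/def2-TZVP//B3LYP-D3(BJ)/def2-SVP in the gas phase for the formyl member, 52.9 kcal/mol, is lower than that for the isobutyl member, 55.2 kcal/mol. The blind forecast of 2.5 kcal/mol for the gap by which the formyl member would lie below the other, both barriers taken in electronic energy above the reactant at its lowest located minimum at ωB97M-V/def2-TZVP//B3LYP-D3(BJ)/def2-SVP in the gas phase, came out 0.2 kcal/mol too large, which counts as a hit. In the calculation, the barrier in electronic energy above the reactant at its lowest located minimum at ωB97M-V/def2-TZVP//B3LYP-D3(BJ)/def2-SVP in the gas phase of the isobutyl member lies 2.3 kcal/mol above that of the formyl member.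

What happens at the two transition states is best taken one bond at a time. Bond orders are Wiberg bond orders in the IAO basis, at B3LYP-D3(BJ)/def2-SVP. Attention goes to C6-C3, whose C6 is bonded to C7 itself. The optimised structures show that C6-C3 at the transition state of the formyl member, 1.93 Å, is shorter than that bond at the transition state of the isobutyl member, 2.09 Å. Then comes C9-C3, reached from C7 through C5. At that bond, C9-C3 at the transition state of the formyl member, 2.36 Å, is longer than that bond at the transition state of the isobutyl member, 2.15 Å. At the transition state of the formyl member, C6-C3 is less advanced than C9-C3, while at the transition state of the isobutyl member, C9-C3 and C6-C3 are about equally far along. On how evenly the two breaking bonds change, the synchronicity at the transition state of the isobutyl member, 0.97, is larger than that at the transition state of the formyl member, 0.79. The mean share of their change in bond order that the two breaking bonds have made at the transition state of the formyl member, 59%, and that at the transition state of the isobutyl member, 58%, are about the same. The transition state is central in both members. For the end of the step, the reaction energy in electronic energy between the separate, relaxed molecules of the two sides at ωB97M-V/def2-TZVP//B3LYP-D3(BJ)/def2-SVP in the gas phase for the formyl member, 24.5 kcal/mol, and that for the isobutyl member, 24.4 kcal/mol, are about the same.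

Does the C9-C3 distance at the transition state go along with the barrier here?

In this pair the lower barrier in electronic energy above the reactant at its lowest located minimum at ωB97M-V/def2-TZVP//B3LYP-D3(BJ)/def2-SVP in the gas phase goes with the longer C9-C3 distance at the transition state.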